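`C/[N:6]=[N+:7](\C)[N-:3]C(=O)C(F)(F)F.c1coc([C:2]#[CH:1])n1`

Look for the bonds to be made and broken between the labelled atoms N6, N3, C1 and C2 in this reaction: `C/[N:6]=[N+:7](\C)[N-:3]C(=O)C(F)(F)F.c1coc([C:2]#[CH:1])n1>>C[N:6]1[N:7](C)[N:3](C(=O)C(F)(F)F)[C:2](c2ncco2)=[CH:1]1`. The step drawn here, read from left to right, is a 1,3-dipolar cycloaddition of an azimine to an alkyne. What is the first molecule? You are looking at a chain of three nitrogens: N6, N7 and N3. N6 carries a methyl group and a double bond to N7. N7, the middle atom, carries a second methyl group and a formal positive charge. N3, at the other end of the chain, carries a formal negative charge and a carbonyl group, whose carbon bears a trifluoromethyl group. And the second molecule? Its triple bond joins C1, which carries one hydrogen, to C2, which is bonded to the oxazole ring at the ring carbon lying between oxygen and nitrogen. Which bonds have to be made? There are two. N6-C1 forms between the methyl-bearing end of the nitrogen chain and the hydrogen-bearing alkyne carbon. N3-C2 forms between the acylated end of the chain and the alkyne carbon that holds the oxazole ring. What has to break? Nothing in the drawing comes apart. N6-N7 drops to a single bond, and C1-C2 drops from a triple to a double bond. At the saddle point the reacting atoms form a ring of five atoms. In the product as drawn, N7 and N3 carry no formal charge. All barriers rest on electronic energies from B3LYP-D3(BJ)/def2-SVP; nothing was optimised in a solvent model: the gas-phase geometries are kept, and the energy in such a model is computed on them as they are; barriers are heights above the separated molecules. In the gas phase this step's barrier is 5.7 kcal/mol; in a conductor-like polarizable continuum model of acetonitrile it is 9.2 kcal/mol: the change of medium shifts the barrier by +3.5 kcal/mol. In the class as counted, 406 steps, the median of the shifts is +3.6 kcal/mol, and +1.4 kcal/mol to +5.9 kcal/mol is the span of eight in ten; this step belongs to those counted and lies within that span. As for a further step of this class, the barrier in the conductor-like model of acetonitrile is estimated as the one in the gas phase plus 3.6 kcal/mol, the margin being 2.3 kcal/mol, the span's greatest distance from the median; the margin speaks of the shift alone and leaves open whether the continuum model is right; the margin of this class is larger than half of its median shift (2.3 kcal/mol against 3.6 kcal/mol): in eight of ten counted steps the barrier shifts the same way, by +1.4 kcal/mol at one end and +5.9 kcal/mol at the other. Worked through for this step, 5.7 kcal/mol plus 3.6 kcal/mol equals 9.3 kcal/mol, beside 9.2 kcal/mol computed in the conductor-like model of acetonitrile; the two lie 0.1 kcal/mol apart, inside the margin; without the 3.6 kcal/mol of the rule the gap is 3.5 kcal/mol.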